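On seeing `[CH2:7]=[N+:3]=[N-:1].CCO[C:4]#[CH:8]>>CCO[C:4]1=[CH:8][CH2:7][N:3]=[N:1]1`, the forecaster thought of the ethoxy group on the triple bond. The forecaster reasoned that its oxygen lone pair would push electron density onto C8 and leave C4 comparatively positive. The step drawn here, read from left to right, is a 1,3-dipolar cycloaddition of a diazo compound to an alkyne. Partner A is `[CH2:7]=[N+:3]=[N-:1]`, which bears N1, N3 and C7, and partner B is `[CH:8]#[C:4]OCC`, which bears C4 and C8. C7 is the carbon end of the diazo unit and N1 is its terminal nitrogen, with N3 between them. C4 carries the ethoxy oxygen, and C8 carries the terminal hydrogen. Two bonds form, C7-C8 and N1-C4. C7-N3 drops to a single bond, and C8-C4 drops from a triple to a double bond. In the drawn product, C4, C8, C7, N3 and N1 make a ring of five atoms.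

The forecaster judged C7 to be the site of the large frontier coefficients in both directions. It assumed N1 to be the weaker end of the dipole. The strongest orbital contact should therefore lie between C7 and C8. The forecaster expected a markedly asynchronous saddle point. It reasoned that C7-C8 would be the shorter contact and that N1-C4 would stay stretched out. The triple bond should be only partly bent at that point. From these three features, it concluded that the transition state would lie midway along the path, neither distinctly early nor late. For the barrier, the forecaster argued that an electron-rich alkyne and a nucleophilic diazo carbon would make a somewhat mismatched pair. That mismatch should keep the barrier from being low. The unhindered alkyne should work the other way. It reasoned that the count should start from the van der Waals complex and should include the loss of translational and rotational freedom.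

The calculation takes up these questions one at a time, beginning with the geometry. The optimised saddle point has a single imaginary frequency of 487i cm-1. The path has a single stage. The carbon-carbon contact in this structure is C7-C8 at 2.24 Å at the transition state. The forecast of 2.15 Å for C7-C8 turned out 0.09 Å too short, which counts as a hit. The carbon-nitrogen contact comes out as N1-C4 at 2.51 Å. The forecast of 2.55 Å for N1-C4 turned out 0.04 Å too long, which counts as a hit. The ring of the product carries C7-C8 at 1.49 Å at the product end of the path and N1-C4 at 1.43 Å. For the motion across the saddle point, of the stretching of the two forming bonds in the imaginary mode, C7-C8 makes up 69%.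

Next comes the bonding. The bond orders are of Wiberg's kind, in the IAO basis and the charges are IAO charges, at B3LYP-D3(BJ)/def2-SVP. The two new contacts have a bond order of 0.30 for C7-C8 at the transition state and a bond order of 0.20 for N1-C4. The bonds of the partners stand at a bond order of 1.35 for C7-N3, a bond order of 2.46 for C8-C4 and a bond order of 2.28 for N3-N1. How far have the new bonds come? C7-C8 has made 29% of its change in bond order, and N1-C4 has made 18% of its change in bond order. The two forming bonds have made 24% of their change in bond order on average. The blind forecast that the transition state would be central does not hold: the transition state is early.

The orbitals of the separate molecules come next. Partner A has the HOMO of partner A at -6.1 eV at B3LYP-D3(BJ)/def2-SVP and the LUMO of partner A at -1.4 eV at B3LYP-D3(BJ)/def2-SVP. Partner B has the HOMO of partner B at -6.5 eV at B3LYP-D3(BJ)/def2-SVP and the LUMO of partner B at 1.3 eV at B3LYP-D3(BJ)/def2-SVP. On the pairing of these levels, the gap from the HOMO of partner A to the LUMO of partner B at B3LYP-D3(BJ)/def2-SVP, 7.5 eV, is larger than the gap from the HOMO of partner B to the LUMO of partner A at B3LYP-D3(BJ)/def2-SVP, 5.2 eV. In the charge balance, partner A has given up 0.08 e of charge at the transition state, and partner B has taken up 0.08 e of charge at the transition state. For the diazo carbon, the path runs from C7 with a charge of -0.41 e at the reactant end of the path to C7 with a charge of -0.28 e at the transition state.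

The energy of the step remains. The setting, unless another is named: free energy (harmonic, 1 M), ωB97M-V/def2-TZVP//B3LYP-D3(BJ)/def2-SVP, the gas phase, with a barrier measured from the complex of the two partners. Across the whole path the calculation has a -53.5 kcal/mol reaction energy between the minima at the two ends of the path, in free energy (harmonic, 1 M) at ωB97M-V/def2-TZVP//B3LYP-D3(BJ)/def2-SVP in the gas phase. The climb to the saddle point comes to a barrier of 25.6 kcal/mol above the complex of the two partners, in free energy (harmonic, 1 M) at ωB97M-V/def2-TZVP//B3LYP-D3(BJ)/def2-SVP in the gas phase. The blind forecast of 23.0 kcal/mol for the barrier in free energy (harmonic, 1 M) above the complex of the two partners at ωB97M-V/def2-TZVP//B3LYP-D3(BJ)/def2-SVP in the gas phase turned out 2.6 kcal/mol too low.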